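The diazo compound `CC(=O)[CH:2]=[N+:3]=[N-:8]` carries an acetyl group on C2, and C2 also holds one hydrogen. C2 is double-bonded to N3 and N3 is double-bonded to N8; the drawing places a formal positive charge on N3 and a formal negative charge on N8, which ends the chain. The alkene `CS(=O)(=O)[C:1](C)=[CH2:6]` has its double bond between C1 and C6. C1 bears a methyl group and a methylsulfonyl group, the latter joined through sulfur, and C6 is a methylene end with two hydrogens and no substituent. The reacting atoms thus come as a chain of three, C2, N3 and N8, and a pair, C1 and C6.

The product as drawn is `CC(=O)[C@H:2]1[N:3]=[N:8][CH2:6][C@:1]1(C)S(C)(=O)=O`. Its ring holds five atoms, running C2, N3, N8, C6, C1 and back to C2. Two bonds form: C2-C1 joins the two substituted carbons, and N8-C6 joins the end of the chain to the methylene end. C2-N3 drops to a single bond, and C1-C6 drops to a single bond. N3 and N8 share the one double bond of the ring, and the product drawing bears no formal charge. Every atom of both reactants stays in the product, and no hydrogen moves. C2 keeps its hydrogen and its acetyl group, C1 keeps its methyl and methylsulfonyl groups, and both carbons are stereocentres as drawn. C6 lies between C1 and N8 in the ring. At the saddle point of this step the reacting atoms form a ring of five atoms, and the acetyl group's carbonyl is s-cis to the reacting C2-N3 double bond.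

No structure was relaxed in a solvent: each number there rests on single points at the gas-phase geometries and is set against the gas phase; energies are electronic, at B3LYP-D3(BJ)/def2-SVP, the barrier counted from the complex of the two partners; 0.5 kcal/mol or less counts as about the same. For this ring formation the calculation gives a barrier of 20.2 kcal/mol in the gas phase. The acetyl group stands on C2 and the methylsulfonyl group on C1, on the two neighbouring ring carbons of the product. The conductor-like model lowers the barrier by 0.1 kcal/mol in acetonitrile and leaves it unchanged to the tenth of a kcal/mol in toluene: both count as about the same as in the gas phase. SMD lowers the barrier by 0.8 kcal/mol in acetonitrile and lowers it by 0.3 kcal/mol in toluene: the second counts as about the same as in the gas phase. Between the conductor-like model and SMD the barrier differs most for acetonitrile: by 0.7 kcal/mol, SMD's being the lower. The charges are IAO charges. The labelled atoms are C2, N3 and N8 of the diazo group and C1 and C6 of the alkene: at them C2-C1 and N8-C6 form as new bonds, C2-N3 and C1-C6 each drop to a single bond, and N3-N8 is drawn double on both sides. At the transition state the labelled atoms bear 0.25 e less charge, signs aside, than at the reactant end of the path. Of every 100 steps computed alike whose labelled atoms bear over 0.10 e less charge, signs aside, at the transition state, acetonitrile in the conductor-like model lowers the barrier in 31, leaves it about the same in 35 and raises it in 34: this step is one of the 35 with about the same barrier; in SMD acetonitrile lowers this step's barrier.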